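`F[C:4]([CH:1]=[CH2:6])=[CH2:7].CC/[CH:3]=[CH:9]/C=O>>CC[C@H:3]1[CH2:6][CH:1]=[C:4](F)[CH2:7][C@@H:9]1C=O`

`F[C:4]([CH:1]=[CH2:6])=[CH2:7].O=C/[CH:9]=[CH:3]/Cl>>O=C[C@@H:9]1[CH2:7][C:4](F)=[CH:1][CH2:6][C@H:3]1Cl`

One class holds both reactions shown: taken from left to right as drawn, either one is a Diels-Alder reaction.

The ethyl group on C3 of the ethyl member is a chlorine atom on C3 of the chloro member. On the left-hand side of each reaction stand two separate molecules: the fluorinated diene, with double bonds C6-C1 and C4-C7 and its fluorine on C4, and an unsaturated aldehyde, with a double bond C3-C9 and the formyl group on C9. On the right-hand side of each stands one molecule, a six-membered carbon ring running C3, C6, C1, C4, C7, C9. The right-hand side has two bonds that the left-hand side lacks: C6-C3 forms and C7-C9 forms, each a single bond joining an end of the diene to a carbon of the aldehyde's double bond. C1-C4 rises to a double bond. C6-C1 drops to a single bond, as do C4-C7 and C3-C9. The changed group sits directly on an atom whose bonds change. On the left-hand side, C3 is the end of the double bond C3-C9 that does not bear the formyl group. On the right-hand side, C3 is a ring carbon bonded to C6 and C9.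

Both reaction energies are defined alike: the difference between the separate, relaxed molecules of the two sides, with the left-hand side subtracted; two reaction energies within 1.0 kcal/mol of each other are too close to call; otherwise the more negative one is named as the lower; structures are not part of the comparison: reactants and products are those of B3LYP-D3(BJ)/def2-SVP, and so are the harmonic frequencies; what is compared throughout is the reaction energy at B3LYP-D3(BJ)/def2-SVP in the gas phase; the conditions behind a free energy are an ideal gas at 1 atm for each molecule, and 298.15 K; two molecules end as one in both reactions: translation and rotation are given up for vibration, a loss of entropy that the free energy counts and the electronic energy does not.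

The ethyl member's reaction energy in electronic energy amounts to -41.1 kcal/mol, the chloro member's to -46.1 kcal/mol; the chloro member's reaction energy is the lower of the two, by 5.0 kcal/mol.

For the reaction energy in free energy the calculation returns -22.0 kcal/mol for the ethyl member and -27.2 kcal/mol for the chloro member: the chloro member is lower in reaction energy by 5.2 kcal/mol.

The difference, the chloro member's reaction energy less the ethyl member's, is itself a reaction energy: that of a formal exchange, the chloro member's reaction run forwards and the ethyl member's run backwards.

From electronic energy to free energy, +19.1 kcal/mol is the shift of the ethyl member's reaction energy and +18.9 kcal/mol that of the chloro member's: the difference goes from -5.0 kcal/mol to -5.2 kcal/mol, a change of 0.2 kcal/mol.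

For 3,577 pairs from 3,821 reactions of the class, a pair's difference changes by a median of 0.4 kcal/mol, against 18.9 kcal/mol for a reaction energy alone, both as sizes; in eight pairs out of ten the change is 0.8 kcal/mol or less; ranking is possible in electronic energy for 2,301 pairs: in free energy the ranking comes out the same in 2,071, opposite in none, too close to call in 230; that count includes this pair.

Looking ahead to the next pair of this class, the difference in electronic energy is kept as the estimate in free energy, with 0.8 kcal/mol either way covering eight cases out of ten; the ranking is kept in 2,071 of 2,301 ranked pairs; single reaction energies are shifted at least twice as much, 18.9 kcal/mol against 0.4 kcal/mol in the median; agreement between the two settings is counted; the accuracy of the harmonic treatment is a separate matter.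

In this pair the difference changes by 0.2 kcal/mol, within the rule's 0.8 kcal/mol; and the chloro member keeps the lower reaction energy from electronic energy to free energy.

How often such an estimate holds was counted on some computed cases of the class; for further cases it may hold less often.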